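The two partners are `N[CH:6]=[CH2:3]` and `N[C:9]1([OH:7])C[CH2:4]1`, and the product is `N[CH:6]([CH3:3])[CH2:4]C[C:9](N)=[O:7]`. In the first molecule the amino group sits on C6, which is doubly bonded to the terminal methylene carbon C3. The second molecule is a three-membered carbon ring. Its carbon C9 bears both an amino group and the hydroxyl group made of O7 and H7, and C4 is one of the two ring methylene carbons joined to C9.

Comparing the two sides of the equation gives the bonds that change. C3-H7 forms and C6-C4 forms. O7-H7 breaks and C4-C9 breaks, which opens the small ring. C9-O7 rises to a double bond, turning the hydroxyl-bearing carbon into the carbon of an amide group, and C6-C3 drops to a single bond. The hydrogen H7 thus passes from oxygen to carbon, while C4 exchanges its bond to C9 for one to C6. At the transition state the reacting atoms form a ring of six atoms: C3, H7, O7, C9, C4 and C6.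

Three questions remain open. Do the hydrogen transfer and the changes at carbon occur in one stage, and in which order? Where along the path does the transition state lie? How high is the barrier?

Two conventions come in advance: the charges are IAO charges and the bond orders are of Wiberg's kind, in the IAO basis. For the energies, the level is B3LYP-D3(BJ)/def2-SVP in the gas phase and the energies are given in electronic energy, unless something else is named; a barrier is counted from the complex of the two partners.

The path is followed from the reactant end, where the things to look at are the distance from H7 to C3, the gap separating C6 and C4, and the state of the ring bond. In the calculation, 1% into the stretch of the path in which the bonds change, the electronic energy at B3LYP-D3(BJ)/def2-SVP in the gas phase stands at 12.4 kcal/mol above the complex of the two partners; C3-H7 is 1.76 Å long (bond order 0.11), C6-C4 is 2.67 Å long (0.02), O7-H7 is 1.00 Å long (0.74), C4-C9 is 1.54 Å long (0.92).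

Next comes the number of stages, and here the path runs in one stage. As for the sequence of the hydrogen transfer and the new carbon-carbon bond, along the path C6-C4 lags behind C3-H7. The same hydrogen transfer can be set against the ring opening: along the path C3-H7 changes before C4-C9.

The location of the energy maximum is the next question, and the transition state comes at 28% of the stretch of the path in which the bonds change. There, O7-H7 and C3-H7 are about equally far along at the transition state.

The height of that maximum comes out as a 33.4 kcal/mol barrier in electronic energy above the complex of the two partners at B3LYP-D3(BJ)/def2-SVP in the gas phase. A single-point energy on the same geometries gives a 40.3 kcal/mol barrier in electronic energy above the complex of the two partners at ωB97M-V/def2-TZVP//B3LYP-D3(BJ)/def2-SVP in the gas phase.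

What remains is the product end, where the points of interest are the length of the new carbon-carbon bond, the separation of the former ring atoms C4 and C9, and the distance of H7 from the oxygen it left. According to the computed path, 99% into the stretch of the path in which the bonds change, the electronic energy at B3LYP-D3(BJ)/def2-SVP in the gas phase stands at 17.1 kcal/mol below the complex of the two partners; C3-H7 is 1.09 Å long (bond order 0.92), C6-C4 is 1.84 Å long (0.89), O7-H7 is 1.94 Å long (0.03), C4-C9 is 2.29 Å long (0.04).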